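The question is which bonds change in the step `C[C@:1](O)([C:5]#[CH:9])[C:6](N)=O>>C[C:1](O)=[C:5]=[CH:9][C:6](N)=O`, and what barrier the calculation gives for it.

In the reactant `[CH:9]#[C:5][C@:1](C)(O)[C:6](N)=O`, C1 is a stereocentre with four different groups: a methyl group, a hydroxyl group, the ethynyl carbon C5 and the amide carbon C6. C5 is the inner carbon of the terminal alkyne, bonded to C1 and triple-bonded to C9, and it bears no hydrogen. C9 is the outer alkyne carbon and bears one hydrogen. C6 is the carbonyl carbon of a primary amide: it bears a doubly bonded oxygen and an amino group, and its third bond goes to C1.

A class means here the same pattern of bonds that form, break or change their order, between the same elements; its members are steps of two public data sets, computed anew.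

The step is an isomerisation: reactant and product hold the same atoms, and the four carbons C1, C5, C6 and C9 change their bonding to one another. The amide group migrates from C1 to C9 across C5. The bond C1-C6 breaks, and the new bond C6-C9 forms. C1-C5 rises to a double bond, and C5-C9 drops from a triple to a double bond. The methyl and hydroxyl groups stay on C1, and the amino group and the oxygen stay on C6. At the saddle point the reacting atoms C1, C5, C9 and C6 form a ring of four atoms. New in the product `C[C:1](O)=[C:5]=[CH:9][C:6](N)=O` is the allene unit: C5 stands between two double bonds, and C9 now bears the amide group next to its hydrogen.

Barriers from the minimum at the reactant end of the path, in electronic energy, in the gas phase, on geometries optimised at B3LYP-D3(BJ)/def2-SVP. +1.4 kcal/mol: by so much this step's barrier moves from M06-2X/def2-TZVP, 75.1 kcal/mol, to ωB97M-V/def2-TZVP, 76.5 kcal/mol. Among the 32 steps of its class computed alike the median move is +1.2 kcal/mol; between -1.4 kcal/mol and +1.7 kcal/mol lie eight of ten: this step lies inside that span. Add the class's median to a barrier at M06-2X/def2-TZVP: in eight of ten or more of these steps the sum lay within 2.6 kcal/mol of the barrier at ωB97M-V/def2-TZVP; on a next step of the class allow for as much. This step's own sum, 76.3 kcal/mol, misses its barrier at ωB97M-V/def2-TZVP by 0.2 kcal/mol: within the allowance; with nothing added the two barriers lie 1.4 kcal/mol apart; this step is one of the 32 steps counted.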